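Bonds to make and break, by label, in `C[C:7](N)([OH:1])[CH2:6][CH:9]=O>>C[C:7](N)=[CH2:6].O=[CH:9][OH:1]`: C9-O1 forms, C6-C9 breaks, C7-O1 breaks, C7-C6 rises to a double bond. A carbon-oxygen bond forms, a carbon-carbon bond breaks, a carbon-oxygen bond breaks and a carbon-carbon single bond becomes a double bond: this step and the other members of its class, steps that start from one molecule, taken from two public data sets and computed anew, share this pattern of bonds. In the steps of one class the same bonds change and the same ones share an atom; the members have at most 10 non-hydrogen atoms.

The reactant is one open-chain molecule with four carbons and seven non-hydrogen atoms. One end of the chain is an aldehyde: C9 bears its carbonyl oxygen and a hydrogen, and its one carbon neighbour is C6. C6 is a methylene that links C9 to C7. C7 bears four groups: a methyl group, an amino group, the hydroxyl group with O1, and C6. That gives C7 two bonds to heteroatoms, one to the amino nitrogen and one to O1. O1 and C9 are three bonds apart along the chain, through C7 and C6. At the saddle point the reacting atoms C7, O1, C9 and C6 form a ring of four atoms. The product side is two molecules. In the one with three carbons, C7 now bears the methyl group, the amino group and a double bond to C6, and C6 is a terminal methylene. The one with a single carbon is formic acid: C9 now bears its hydrogen, its carbonyl oxygen and the hydroxyl group with O1.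

In this class one molecule passes through the saddle point; level, geometries and harmonic frequencies: B3LYP-D3(BJ)/def2-SVP; an ideal gas, 298.15 K, 1 atm; barriers count from the minimum at the reactant end of the path. To the electronic barrier are added the changes in zero-point energy and thermal enthalpy and the entropy term, which is minus the temperature times the change in entropy. The electronic barrier of this step, 40.8 kcal/mol, becomes 40.1 kcal/mol in free energy: the correction amounts to -0.7 kcal/mol. In the 325 steps counted for this class the median correction is -2.8 kcal/mol, four in five from -4.6 kcal/mol to -1.5 kcal/mol; this step's correction lies over that range. The rule to carry over: electronic barrier less 2.8 kcal/mol gives the barrier in free energy, within 1.8 kcal/mol for at least four in five counted steps. Here: 38.0 kcal/mol with the median correction, 40.1 kcal/mol by the calculation: 2.1 kcal/mol apart, outside the margin.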